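Let us put the ring of six reacting atoms on the board, together with the reaction that closes it: `C[C:8]([CH:1]=[CH2:2])=[CH2:9].FC[CH:7]=[O:5]>>C[C:8]1=[CH:1][CH2:2][C@H:7](CF)[O:5][CH2:9]1`. As drawn, from left to right, this step is a hetero-Diels-Alder reaction of a diene with a heterodienophile. Going round the ring we meet C2, C1, C8, C9, O5 and C7, with the methyl group on C8 and the fluoromethyl group on C7. C2-C7 is a new bond, and C9-O5 is the other new bond. C1-C8 rises to a double bond, while C2-C1 and C8-C9 each drop to a single bond, and C7-O5 drops to a single bond as well. We call this transition state exo.

Now, what do we mean when we say "the barrier" of this step? Which kind of energy do we quote, and from which zero do we count it? How far apart do the numbers stand for one and the same saddle point?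

We need a convention before we write anything down: energies are given in electronic energy at ωB97M-V/def2-TZVP//B3LYP-D3(BJ)/def2-SVP in the gas phase and a barrier is counted from the separated molecules, unless something else is named. We start the column on the board with a 25.4 kcal/mol barrier in electronic energy above the separated molecules at ωB97M-V/def2-TZVP//B3LYP-D3(BJ)/def2-SVP in the gas phase. The next line is a 27.6 kcal/mol barrier in electronic energy with zero-point energy above the separated molecules at ωB97M-V/def2-TZVP//B3LYP-D3(BJ)/def2-SVP in the gas phase. Moving on to the enthalpy, we write a 26.6 kcal/mol barrier in enthalpy above the separated molecules at ωB97M-V/def2-TZVP//B3LYP-D3(BJ)/def2-SVP in the gas phase.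

The quantity of activation that rate theory uses is the difference between the saddle point and the starting state at a stated temperature and standard state, with thermal motion included. For the harmonic treatment the calculation reports a 40.2 kcal/mol barrier in free energy (harmonic, 1 atm) above the separated molecules at ωB97M-V/def2-TZVP//B3LYP-D3(BJ)/def2-SVP in the gas phase. The low modes are the next thing to treat, and the treatment after Grimme brings a 40.7 kcal/mol barrier in free energy (low modes after Grimme, 1 atm) above the separated molecules at ωB97M-V/def2-TZVP//B3LYP-D3(BJ)/def2-SVP in the gas phase. The standard state comes at the end of the column, and changing it in that same treatment gives a 38.8 kcal/mol barrier in free energy (low modes after Grimme, 1 M) above the separated molecules at ωB97M-V/def2-TZVP//B3LYP-D3(BJ)/def2-SVP in the gas phase. The harmonic modes at that standard state give a 38.3 kcal/mol barrier in free energy (harmonic, 1 M) above the separated molecules at ωB97M-V/def2-TZVP//B3LYP-D3(BJ)/def2-SVP in the gas phase.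

So far every number on the board has started from the separated molecules. What do we write if the zero is the complex of the two partners instead? Counted that way, the calculation has a 27.8 kcal/mol barrier in electronic energy above the complex of the two partners at ωB97M-V/def2-TZVP//B3LYP-D3(BJ)/def2-SVP in the gas phase. For the free energy, the same zero brings a 30.8 kcal/mol barrier in free energy (low modes after Grimme, 1 atm) above the complex of the two partners at ωB97M-V/def2-TZVP//B3LYP-D3(BJ)/def2-SVP in the gas phase. How far apart do the two zeros lie? Counted from the complex of the two partners the barrier in electronic energy at B3LYP-D3(BJ)/def2-SVP in the gas phase is 4.4 kcal/mol higher than counted from the separated molecules. One caution: in a basis of this size each partner borrows the other's basis functions once the two are close, which lowers the complex and the transition state by a few kcal/mol against the separated molecules (basis-set superposition).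

Where does the step lead? The path ends with a -28.1 kcal/mol reaction energy in electronic energy between the minima at the two ends of the path at ωB97M-V/def2-TZVP//B3LYP-D3(BJ)/def2-SVP in the gas phase. The board also shows a -26.5 kcal/mol reaction energy in electronic energy between the minima at the two ends of the path at B3LYP-D3(BJ)/def2-SVP in the gas phase.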